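What goes on, bond by bond, in `COC(OC)[C@@:1]1(C)[C:6](=O)[CH:3]=[C:7]1C>>COC(OC)/[C:1](C)=[C:7](\C)[CH:3]=[C:6]=O`?

Start with the left-hand structure, a four-membered ring, and go round it atom by atom. C1 carries a methyl group and a dimethoxymethyl group, and it is bonded to C6 and C7 in the ring. C6 is the carbonyl carbon. C3 holds one hydrogen and is double-bonded to C7, and C7 carries a methyl group. On the right-hand side the ring is gone: C6 keeps its oxygen, C1 keeps both of its groups, and C7 keeps its methyl group.

As drawn, from left to right, this step is an electrocyclic ring opening of a cyclobutenone to a vinylketene.

Now read off what has to change. C6-C1 breaks, and that opens the ring. No new bond joins two atoms that were apart. C7-C1 rises to a double bond. C3-C7 drops to a single bond. C6-C3 rises to a double bond.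

That leaves several open questions, and we can take them one at a time. How far has the ring bond stretched at the saddle point? How far have the other bonds moved? Where does the saddle point lie between the two ends? How high is the climb, and where does the step end?

One convention comes in here: bond orders are Wiberg bond orders in the IAO basis and charges are IAO charges, at B3LYP-D3(BJ)/def2-SVP.

In the optimised structures the breaking bond starts with C6-C1 measuring 1.58 Å at the reactant end of the path and reaches C6-C1 measuring 2.16 Å at the transition state. That same structure has a bond order of 0.38 for C6-C1, and C6-C1 has made 61% of its change in bond order. The other ring bonds stand at a bond order of 1.37 for C6-C3, a bond order of 1.31 for C7-C1 and a bond order of 1.36 for C3-C7.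

Now for the position on the path. This is a late transition state. The path has a single stage.

How much charge shifts on the two atoms of the breaking bond? The starting values are 0.37 e on C6 at the reactant end of the path and -0.04 e on C1. Against these stand 0.39 e on C6 at the transition state and -0.10 e on C1.

Now the energies. The setting, unless another is named: enthalpy, ωB97X-D/def2-SVP//B3LYP-D3(BJ)/def2-SVP, the gas phase, with a barrier measured from the minimum at the reactant end of the path. The climb comes out as a barrier of 31.6 kcal/mol above the minimum at the reactant end of the path, in enthalpy at ωB97X-D/def2-SVP//B3LYP-D3(BJ)/def2-SVP in the gas phase.

Does a continuum medium move that climb? The barrier, counted from the reactant at its lowest located minimum, moves by 0.9 kcal/mol on the way from the gas phase into the SMD (solvation model based on density) continuum model of acetonitrile, at B3LYP-D3(BJ)/def2-SVP, in electronic energy: the two values count as about the same.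

And where does the step end? The open-chain product lies at the end of a 5.6 kcal/mol reaction energy between the minima at the two ends of the path, in enthalpy at ωB97X-D/def2-SVP//B3LYP-D3(BJ)/def2-SVP in the gas phase.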